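Which bonds change when ketene and dichloroketene combine in this step, and how high is its barrier? In `C=[C:4]=[O:1]`, the parent ketene, C4 stands between two double bonds: one to a methylene end, which bears two hydrogens, and one to O1, a terminal oxygen with no other substituent. In `O=[C:8]=[C:9](Cl)Cl`, dichloroketene, two chlorine atoms sit on C9, and C9 is joined by a double bond to C8; C8 bears a terminal oxygen by a second double bond. C4 and C8 are the central carbons of their ketenes, C9 is the outer carbon of dichloroketene, and O1 is the outer oxygen of ketene. The reaction as drawn is `C=[C:4]=[O:1].O=[C:8]=[C:9](Cl)Cl>>C=[C:4]1[O:1][C:8](=O)[C:9]1(Cl)Cl`. As drawn, from left to right, this step is a [2+2] cycloaddition of two ketenes to a 4-alkylidene beta-lactone (the diketene type). Both molecules enter whole, and every atom of both stands in the product. Four bonds change, all of them among C4, O1, C8 and C9. The outer carbon of dichloroketene meets the central carbon of ketene, and the new bond C9-C4 forms. The oxygen of ketene meets the central carbon of dichloroketene, and the new bond C8-O1 forms. In dichloroketene, C9-C8 drops to a single bond. In ketene, C4-O1 drops to a single bond. What is new in the product is a four-membered ring of three carbons and one oxygen. O1 now bears C4 and C8; C4 keeps its methylene end as an exocyclic double bond; C8 keeps its terminal oxygen as a carbonyl group; C9 bears its two chlorine atoms along with C4 and C8. Electronic energies in the gas phase, barriers from the separated molecules; both levels on geometries from B3LYP-D3(BJ)/def2-SVP. 27.9 kcal/mol at B3LYP/def2-SVP, 22.2 kcal/mol at B3LYP-D3(BJ)/def2-SVP: this step's barrier moves by -5.7 kcal/mol between the two. Its class, 266 steps computed alike, has a median of -6.1 kcal/mol for that change, with eight of ten from -7.6 kcal/mol to -4.8 kcal/mol: this step lies inside that span. The barrier at B3LYP/def2-SVP with the class's median added came within 1.5 kcal/mol of the barrier at B3LYP-D3(BJ)/def2-SVP in eight of ten or more of these steps: allow for as much on a next step of the class. Held against this step: the sum, 21.8 kcal/mol, lies 0.4 kcal/mol from the barrier at B3LYP-D3(BJ)/def2-SVP, 22.2 kcal/mol: inside the allowance.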